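Start with the bonds to be made and broken in this reaction: `O=[C:8]=[CH:1]Br.CCO[CH:2]=[CH2:6]>>CCO[C@H:2]1[C:8](=O)[C@@H:1](Br)[CH2:6]1`. The step drawn here, read from left to right, is a [2+2] cycloaddition of a ketene with an alkene to a cyclobutanone.

Which bonds are new? C1-C6 forms, and C8-C2 forms, each one a carbon-carbon bond between the two molecules. Does anything break outright? Nothing does. What you have are two double bonds that each give up their second bond: C1-C8 drops to a single bond, and C2-C6 drops to a single bond.

Now the molecules. What is the one on the left? It is bromoketene: an oxygen doubly bonded to C8, C8 doubly bonded to C1, and C1 carrying one hydrogen and the bromine. And the one on the right? It is ethyl vinyl ether: C2 carries one hydrogen and the ethoxy group, attached through its oxygen, and C6 is the methylene end, with two hydrogens. The ethyl group takes part in none of the bond changes, and the double bond from C8 to its oxygen stands on both sides of the arrow.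

Which atoms pair up? The bromine-bearing C1 joins the methylene end C6, and the ketene's central carbon C8 joins the ethoxy-bearing C2.

What is new in the product? It has a four-membered ring of C1, C8, C2 and C6, in which C8 is now a ketone carbon between C1 and C2. C1 bears the bromine and one hydrogen, C2 bears the ethoxy group and one hydrogen, and both are drawn as stereocentres.

Barriers from the separated molecules, in electronic energy, in the gas phase, on geometries optimised at B3LYP-D3(BJ)/def2-SVP. Between M06-2X/def2-TZVP and ωB97M-V/def2-TZVP this step's barrier moves by +0.4 kcal/mol: from 27.3 kcal/mol to 27.7 kcal/mol. In its class, 87 steps computed alike, the same change comes to +0.1 kcal/mol in the median and to between -0.5 kcal/mol and +0.5 kcal/mol in eight of ten: this step lies inside that span. The class's median move, +0.1 kcal/mol, is small: what counts on a next step of this class computed alike is the allowance: the barrier at M06-2X/def2-TZVP with the median added came within 0.6 kcal/mol of the barrier at ωB97M-V/def2-TZVP in eight of ten or more of these steps. For this step too the sum came within the allowance: 27.4 kcal/mol, 0.3 kcal/mol from its barrier at ωB97M-V/def2-TZVP; with nothing added the two barriers lie 0.4 kcal/mol apart; this step is one of the 87 steps counted.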